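I begin with the groups on the reacting atoms. The step as drawn is `COC(=O)C[N+:2](=[CH2:8])[O-:5].CN(C)[CH:9]=[CH2:3]>>COC(=O)C[N:2]1[CH2:8][CH2:3][C@H:9](N(C)C)[O:5]1`. In the first reactant, the ester group stands one carbon away from N2, and C8 is a bare methylene end. In the second reactant, the dimethylamino group sits on C9, and C3 is a bare methylene end. Two bonds must form, C8-C3 and O5-C9. C8-N2 drops to a single bond. C3-C9 drops to a single bond. The ring that closes in the product holds five atoms: N2, C8, C3, C9 and O5. I commit to that reading.

As drawn, from left to right, this step is a 1,3-dipolar cycloaddition of a nitrone to an alkene.

What would someone expect from these structures alone? The forecaster reasoned that the amino lone pair would push density onto C3. It reasoned that the ester group would draw density away from the dipole. The forecaster expected C8 to be the most electrophilic end of the dipole. The forecaster judged that these ends should pair easily, and it expected that pairing to keep the barrier down. The forecaster reasoned that trading one pi bond and the dipole for two new sigma bonds should release energy.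

Now I need real numbers. I fix the convention: unless the sentence names something else, read every energy as electronic energy at ωB97M-V/def2-TZVP on geometries from B3LYP-D3(BJ)/def2-SVP in the gas phase and every barrier as measured from the separated molecules. The calculation finds a barrier that comes to 9.1 kcal/mol in electronic energy above the separated molecules at ωB97M-V/def2-TZVP//B3LYP-D3(BJ)/def2-SVP in the gas phase. The blind forecast of 12.0 kcal/mol for the barrier in electronic energy above the separated molecules at ωB97M-V/def2-TZVP//B3LYP-D3(BJ)/def2-SVP in the gas phase proved 2.9 kcal/mol too high.

That is the bare electronic figure, so I go on to the other kinds of energy. Next I reach a barrier that comes to 10.7 kcal/mol in electronic energy with zero-point energy above the separated molecules at ωB97M-V/def2-TZVP//B3LYP-D3(BJ)/def2-SVP in the gas phase. The enthalpy of activation is the difference in enthalpy between the transition state and the starting molecules. For this step I write down a barrier that comes to 10.2 kcal/mol in enthalpy above the separated molecules at ωB97M-V/def2-TZVP//B3LYP-D3(BJ)/def2-SVP in the gas phase. Then I note a barrier that comes to 23.3 kcal/mol in free energy (harmonic, 1 atm) above the separated molecules at ωB97M-V/def2-TZVP//B3LYP-D3(BJ)/def2-SVP in the gas phase. Now the treatment of the low modes. Here I have a barrier that comes to 24.2 kcal/mol in free energy (low modes after Grimme, 1 atm) above the separated molecules at ωB97M-V/def2-TZVP//B3LYP-D3(BJ)/def2-SVP in the gas phase. The standard state comes last. I note a barrier that comes to 21.4 kcal/mol in free energy (harmonic, 1 M) above the separated molecules at ωB97M-V/def2-TZVP//B3LYP-D3(BJ)/def2-SVP in the gas phase. Beside it stands a barrier that comes to 22.3 kcal/mol in free energy (low modes after Grimme, 1 M) above the separated molecules at ωB97M-V/def2-TZVP//B3LYP-D3(BJ)/def2-SVP in the gas phase.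

Where do I start the count? So far I have started from the separated molecules. The two partners can also start from the complex they form. From that zero I get a barrier that comes to 13.9 kcal/mol in electronic energy above the complex of the two partners at ωB97M-V/def2-TZVP//B3LYP-D3(BJ)/def2-SVP in the gas phase. The same zero in the low-mode treatment yields a barrier that comes to 16.1 kcal/mol in free energy (low modes after Grimme, 1 atm) above the complex of the two partners at ωB97M-V/def2-TZVP//B3LYP-D3(BJ)/def2-SVP in the gas phase. How far apart do the two zeros lie? I take that as a separate question. Counted from the complex of the two partners the barrier in electronic energy at B3LYP-D3(BJ)/def2-SVP in the gas phase is 8.3 kcal/mol higher than counted from the separated molecules. The depth of the complex is no sharp number here: in a double-zeta basis close partners borrow each other's basis functions, and that lowers both the complex and the transition state by a few kcal/mol against the separated molecules.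

Where does the step lead? The step ends with a -36.4 kcal/mol reaction energy in electronic energy between the separate, relaxed molecules of the two sides at ωB97M-V/def2-TZVP//B3LYP-D3(BJ)/def2-SVP in the gas phase. The blind forecast of -36.0 kcal/mol for the reaction energy in electronic energy between the separate, relaxed molecules of the two sides at ωB97M-V/def2-TZVP//B3LYP-D3(BJ)/def2-SVP in the gas phase proved 0.4 kcal/mol too high, which counts as a hit. The path has a -31.6 kcal/mol reaction energy in electronic energy between the minima at the two ends of the path at ωB97M-V/def2-TZVP//B3LYP-D3(BJ)/def2-SVP in the gas phase. The same minima carry a -24.5 kcal/mol reaction energy in electronic energy between the minima at the two ends of the path at B3LYP-D3(BJ)/def2-SVP in the gas phase.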